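In the reaction `C=[C:6](/[N:5]=[N:3]/C)[C:4](C)=O>>C=[C:6]=[N:5][N:3](C)[C:4](C)=O`, three groups sit on C6 of the reactant: a terminal methylene, an acetyl group attached through its carbonyl carbon C4, and an azo unit attached through N5, whose partner N3 carries a methyl group. A carbon-nitrogen bond forms, a carbon-carbon bond breaks, a carbon-nitrogen single bond becomes a double bond and a nitrogen-nitrogen double bond becomes a single bond: this pattern the step shares with the other members of its class, steps that start from one molecule, all from a public data set, all recomputed at one level. In the steps of one class the same bonds change and the same ones share an atom; the members have at most 10 non-hydrogen atoms. The reactant, `C=[C:6](/[N:5]=[N:3]/C)[C:4](C)=O`, is an open chain of eight non-hydrogen atoms, with a carbon-carbon double bond at C6 and a nitrogen-nitrogen double bond between N5 and N3. N5 bears nothing beyond C6 and N3. C4 bears a carbonyl oxygen and a methyl group. Neither structure is drawn with a formal charge, and reactant and product are isomers. Four bonds change in this step, and all of them lie among C4, C6, N5 and N3. C4-C6 breaks, which detaches the acetyl group from the alkene carbon, and C4-N3 forms, which ties that same group to the methyl-bearing nitrogen. C6-N5 rises to a double bond, and N5-N3 drops to a single bond. At the saddle point the reacting atoms form a ring of four atoms. New in the product, `C=[C:6]=[N:5][N:3](C)[C:4](C)=O`, is a ketenimine unit, with C6 doubly bonded to both the methylene carbon and N5, and an amide unit, with N3 now bearing the acetyl group beside its methyl group and N5. Both barriers count from the minimum at the reactant end of the path, at B3LYP-D3(BJ)/def2-SVP, with geometries and harmonic frequencies of that level, as an ideal gas at 298.15 K and 1 atm; in this class one molecule passes through the saddle point. A Gibbs free energy of activation adds to the electronic barrier the changes in zero-point energy, thermal enthalpy and, times minus the temperature, entropy. For this step the calculation gives 46.2 kcal/mol in electronic energy and 45.6 kcal/mol in free energy: its correction is -0.6 kcal/mol. Over 31 counted steps of the class: a median correction of -1.6 kcal/mol, -2.7 kcal/mol to -0.6 kcal/mol for four in five; this step's correction lies at the upper end of that range. On a further step of the class take 1.6 kcal/mol off the electronic barrier and keep a margin of 1.1 kcal/mol: that held in at least four of five counted steps. Tried on this step: 46.2 kcal/mol with 1.6 kcal/mol taken off comes to 44.6 kcal/mol; the calculation gives 45.6 kcal/mol: 1.0 kcal/mol off, inside the margin.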